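On seeing `[H]/N=C(\[NH:7][NH:6][OH:9])[CH3:5]`, the forecaster pictured a cyclic loss of water. In the drawn structures the methyl carbon C5, the amidine carbon, N7, N6 and the hydroxyl oxygen O9 make a chain, and H5 sits on C5. C5-H5 breaks, O9-H5 forms and N6-O9 breaks, which gives `[OH2:9]` and `[H]/N=C(\[NH+:7]=[N:6]\[H])[CH2-:5]`, a fragment drawn with a negative formal charge on C5 and a positive one on N7. The forecaster judged the ring of reacting atoms to be geometrically comfortable. It reasoned that the hydroxyl oxygen would be a weak base toward a methyl hydrogen, and that the neighbouring amidine carbon would acidify the methyl group only slightly. The forecaster argued that the organic fragment would be left charge-separated with no solvent to support it, and that conjugation alone would stabilise the developing carbanion. The barrier was therefore expected to be high, above that of a neutral retro-ene process. The forecaster concluded that the transition state would be late, with the carbon-hydrogen bond expected past the midpoint of its breaking. The nitrogen-oxygen bond should, in the forecaster's view, be stretched beyond its normal length as water detaches.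

The optimised saddle point closes a ring of six atoms through H5, C5, the amidine carbon, N7, N6 and O9, and it has a single imaginary frequency of 942i cm-1. The methyl hydrogen is the natural place to start. The calculation has C5-H5 at 1.10 Å at the reactant end of the path, and the same bond appears as C5-H5 at 1.58 Å at the transition state. The forecast of 1.48 Å for C5-H5 was 0.10 Å too short, which counts as a hit. The hydrogen is meanwhile close to its new partner, with O9-H5 at 1.14 Å, set against O9-H5 at 0.97 Å at the product end of the path. The leaving oxygen comes next. The optimised structures show N6-O9 at 1.43 Å at the reactant end of the path and N6-O9 at 2.10 Å at the transition state. On this distance, the forecast of 1.95 Å for N6-O9 was 0.15 Å too short, which counts as a hit.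

How far the electrons have moved is a separate question from the distances. For what comes now, the charges are IAO charges and the bond orders are of Wiberg's kind, in the IAO basis, at B3LYP-D3(BJ)/def2-SVP. In the saddle point O9-H5 has made 63% of its change in bond order at the transition state, and C5-H5 has made 65% of its change in bond order. For the third bond, N6-O9 has made 67% of its change in bond order. The nitrogen pair takes part as well, showing N6-N7 with a bond order of 1.65. The carbon that gives up the hydrogen goes from C5 with a charge of -0.41 e at the reactant end of the path to C5 with a charge of -0.56 e at the transition state. As a summary of the bond orders, on average the three forming and breaking bonds stand at 65% of their change in bond order. Regarding the position of the saddle point along the path: the blind forecast that the transition state would be late holds: the transition state is late.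

There remains the height of the saddle point. As a convention, barriers are counted from the minimum at the reactant end of the path; unless something else is named they are given in electronic energy, in the gas phase, at ωB97M-V/def2-TZVP//B3LYP-D3(BJ)/def2-SVP. The computed path leads over a barrier in electronic energy above the minimum at the reactant end of the path at ωB97M-V/def2-TZVP//B3LYP-D3(BJ)/def2-SVP in the gas phase that comes to 63.8 kcal/mol. The blind forecast of 55.0 kcal/mol for the barrier in electronic energy above the minimum at the reactant end of the path at ωB97M-V/def2-TZVP//B3LYP-D3(BJ)/def2-SVP in the gas phase was 8.8 kcal/mol too low.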